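`O=[C:3]1[CH:6]=[C:9](c2ccncc2)[C@@H:4]1F`

C3-C4 breaks: that is the one bond lost in this step, and nothing forms between atoms that were unbonded. C3-C6 rises to a double bond, C9-C4 rises to a double bond, and C6-C9 drops to a single bond. Every bond of the ring changes, then. The reactant `O=[C:3]1[CH:6]=[C:9](c2ccncc2)[C@@H:4]1F` is a four-membered ring carrying a carbonyl group, and it opens to the chain `O=[C:3]=[CH:6]/[C:9](=[CH:4]\F)c1ccncc1`, which ends in a ketene. C3 finishes with double bonds to oxygen and to C6, and C4 remains the carbon that bears a fluorine.

Now the pair. The other member is `O=[C:3]1[CH:6]=[C:9](F)[C@@H:4]1F`, opening to `O=[C:3]=[CH:6]/[C:9](F)=[CH:4]\F`. The fluorine on C4 stays in both. One group differs, the one on C9: the 4-pyridyl member carries a pyridine ring there, the fluoro member a fluorine. This group sits directly on a reacting atom: C9 shares in C6-C9 and C9-C4, two of the bonds that change, and it is the neighbour of C4, one end of the bond that breaks.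

What does swapping this group do to the barrier? At the transition state, how long has C3-C4 become in each member, and what charge sits at its two ends? Where does each member finish?

A note on the energies before any number: the level is ωB97M-V/def2-TZVP//B3LYP-D3(BJ)/def2-SVP in the gas phase and the energies are given in electronic energy, unless something else is named; a barrier is counted from the reactant at its lowest located minimum. Comparing the two members, going from the 4-pyridyl member to the fluoro member lowers the barrier in electronic energy above the reactant at its lowest located minimum at ωB97M-V/def2-TZVP//B3LYP-D3(BJ)/def2-SVP in the gas phase by 3.4 kcal/mol, from 36.9 kcal/mol to 33.5 kcal/mol.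

On to the saddle points, with a note on terms: bond orders are Wiberg bond orders in the IAO basis and charges are IAO charges, at B3LYP-D3(BJ)/def2-SVP. As for where each stands along the path, the transition state is central in both members. Start with the bond that has to break, C3-C4, and with C3, its carbonyl end. The two members are about the same in the C3-C4 distance and the charge on C3, all at the transition state. What about the other end of that bond? At the carbon next to the varied group, the calculation finds that the charge on C4 at the transition state of the 4-pyridyl member, 0.06 e, is more positive than that at the transition state of the fluoro member, 0.02 e.

Where does the step finish for each member, with the ring gone and the chain formed? The reaction energy in electronic energy between the separate, relaxed molecules of the two sides at ωB97M-V/def2-TZVP//B3LYP-D3(BJ)/def2-SVP in the gas phase for the 4-pyridyl member, -1.3 kcal/mol, and that for the fluoro member, -0.4 kcal/mol, are about the same. Last, the barriers once more: the barrier in electronic energy above the reactant at its lowest located minimum at B3LYP-D3(BJ)/def2-SVP in the gas phase for the fluoro member, 29.6 kcal/mol, is lower than that for the 4-pyridyl member, 33.8 kcal/mol.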